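`O=[C:9]=[C:5](Cl)Cl.C[C:4]#[C:6]C1CCCC1`

C5-C6 and C9-C4 are the bonds to be made in `O=[C:9]=[C:5](Cl)Cl.C[C:4]#[C:6]C1CCCC1>>C[C:4]1=[C:6](C2CCCC2)[C:5](Cl)(Cl)[C:9]1=O`. As drawn, from left to right, this step is a [2+2] cycloaddition of a ketene with an alkyne to a cyclobutenone.

Which bonds give up order to make them? C5-C9, the double bond between the two carbons of the ketene, drops to a single bond. C4-C6, the triple bond of the alkyne, is a double bond in the product.

What are the two molecules? The ketene is dichloroketene: C9 is double-bonded to the oxygen and to C5, and C5 carries two chlorine atoms. The alkyne has a substituent at each end of its triple bond: C4 carries a methyl group and C6 carries a cyclopentyl ring. Neither alkyne carbon bears a hydrogen.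

What is new in the product? It has a four-membered ring of C4, C6, C5 and C9. C5-C6 joins the carbon with the two chlorines to the carbon with the cyclopentyl ring, and C9-C4 joins the carbonyl carbon to the carbon with the methyl group. C5 now bears two ring bonds and both chlorines, and C9 bears two ring bonds and the oxygen.

Both barriers start from the separated molecules; B3LYP-D3(BJ)/def2-SVP is the level of geometries, harmonic frequencies and energies alike; the gases are ideal, 1 atm each, 298.15 K; in this class two molecules meet at the saddle point. Zero-point energy, thermal enthalpy and entropy all change on the way up; the first two changes, and minus the temperature times the third, make the electronic barrier a free energy of activation. This step's barrier: 2.3 kcal/mol in electronic energy, 18.2 kcal/mol in free energy; the correction is +15.9 kcal/mol. By itself the entropy term is +15.8 kcal/mol: two molecules that moved freely are one unit at the saddle point, and that motion is now vibration. Over 102 counted steps of the class: a median correction of +12.4 kcal/mol, +10.4 kcal/mol to +14.0 kcal/mol for four in five; this step's correction lies over that range. Adding 12.4 kcal/mol to the electronic barrier of each of these steps gave the one in free energy to within 2.0 kcal/mol in at least four cases in five: the margin to keep. Here: 2.3 kcal/mol plus 12.4 kcal/mol makes 14.7 kcal/mol, against 18.2 kcal/mol computed: 3.5 kcal/mol apart, outside the margin.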